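`NC(=O)[CH2:5]/[CH:7]=[CH:6]\[CH:3]=[CH:1]/[CH:9]=[CH2:4]>>NC(=O)/[CH:5]=[CH:7]/[CH:6]=[CH:3]\[CH:1]=[CH:9]/[CH3:4]`

`FC(F)[CH2:5]/[CH:7]=[CH:6]\[CH:3]=[CH:1]/[CH:9]=[CH2:4]>>FC(F)/[CH:5]=[CH:7]/[CH:6]=[CH:3]\[CH:1]=[CH:9]/[CH3:4]`

The two reactions shown share their class: either one, taken from left to right as drawn, is a [1,7]-sigmatropic hydrogen shift.

One swap separates the two: the carbamoyl member has a carbamoyl group on C5, and the difluoromethyl member has a difluoromethyl group there. Everything else in the drawings is common to both, so one account of the bonds does for the pair.

Left-hand side: an open chain of seven carbons, running from C5 through C7, C6, C3, C1 and C9 to C4. C5 is the saturated end, holding H5 and the group, and C4 is a methylene end. Right-hand side: an isomer of the same chain, with the former H5 on C4, now a methyl end. New on the right is H5-C4; gone is H5-C5. C5-C7, C6-C3 and C1-C9 each rise to a double bond, while C7-C6, C3-C1 and C9-C4 each drop to a single bond.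

Position of the group: on C5 on both sides, directly on an atom whose bonds change. That atom holds H5 on the left and the double bond to C7 on the right. C4 lies at the opposite end of the chain from the group. No bond inside the group differs between the two sides.

Reactants and products keep the structures optimised at B3LYP-D3(BJ)/def2-SVP, where their harmonic frequencies are computed as well; lower means further towards the negative; at 1.0 kcal/mol or less apart, two reaction energies are too close to call; both reaction energies are defined alike: the difference between the reactant and the product, each at its lowest located minimum, with the left-hand side subtracted; only the kind of energy changes; level and medium stay B3LYP-D3(BJ)/def2-SVP and the gas phase; each free energy is that of ideal gases at 1 atm and 298.15 K.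

The carbamoyl member has a reaction energy of -5.1 kcal/mol in electronic energy, the difluoromethyl member one of -0.8 kcal/mol, so that the carbamoyl member lies 4.3 kcal/mol lower.

In free energy the reaction energy of the carbamoyl member is -5.3 kcal/mol and that of the difluoromethyl member -1.3 kcal/mol: a difference of 4.0 kcal/mol, and the carbamoyl member lies lower.

The difluoromethyl member's reaction energy less the carbamoyl member's equals the energy of an exchange on paper, in which the difluoromethyl member's reaction runs forwards and the carbamoyl member's backwards.

On going from electronic energy to free energy the reaction energy of the carbamoyl member shifts by -0.2 kcal/mol, the one of the difluoromethyl member by -0.5 kcal/mol; the difference reads +4.3 kcal/mol in electronic energy and +4.0 kcal/mol in free energy and so changes by 0.3 kcal/mol.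

Within the class (140 counted pairs from 63 reactions), this change of the kind of energy shifts a reaction energy by 0.3 kcal/mol and the difference within a pair by 0.5 kcal/mol, median sizes; in eight pairs out of ten the difference changes by at most 0.8 kcal/mol; 90 pairs can be ranked in electronic energy, and in free energy the ranking is unchanged in 80, reversed in none and lost, as too close, in 10; that count includes this pair.

On a further pair from this class, take the difference in free energy to be its value in electronic energy: within 0.8 kcal/mol of that value eight times out of ten; of the 90 ranked pairs the ranking survives in 80; in this class one reaction energy alone shifts no more than a difference changes: 0.3 kcal/mol against 0.5 kcal/mol in the median; agreement between the two settings is counted; the accuracy of the harmonic treatment is a separate matter.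

Carried over unchanged, this pair's difference would be off by 0.3 kcal/mol, within the 0.8 kcal/mol allowed; the carbamoyl member stays the lower member, in electronic energy and in free energy.

How often such an estimate holds was counted on some computed cases of the class; for further cases it may hold less often.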